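Look at the groups on the reacting atoms in this drawing: `[CH2:4]=[N+:3]=[N-:1].N#CC[C:8]#[CH:6]>>N#CC[C:8]1=[CH:6][N:1]=[N:3][CH2:4]1`. C4, the diazo carbon, carries two hydrogens, and N1 is the terminal nitrogen. On the alkyne, C6 is the terminal carbon with its hydrogen, and C8 carries the cyanomethyl arm. Which bonds must form? C4-C8 and N1-C6, so a ring of five atoms closes.

Now the one change: a hydrogen on C4 gives way to a 4-chlorophenyl group, and the dipole becomes `[N-:1]=[N+:3]=[CH:4]c1ccc(Cl)cc1`. You can see where the change sits: directly on C4, an atom that forms a new bond.

What would you expect from the structures alone? The forecaster reasoned that conjugation of the aryl ring with the diazo unit would steady the reactant. It expected part of that gain to be paid back as C4 pyramidalised on the way to the ring. The forecaster also expected the aryl group to come close to the arm on C8 at the forming C4-C8 bond, at a cost the hydrogen member would not have. Against this, it reasoned that the aryl group would make the dipole a stronger nucleophile toward the alkyne. The forecaster concluded that the costs would outweigh this benefit. It expected the hydrogen member to have the lower barrier, and it guessed a definite size for the gap.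

Unless the sentence names something else, read every energy as electronic energy at ωB97M-V/def2-TZVP on geometries from B3LYP-D3(BJ)/def2-SVP in the gas phase and every barrier as measured from the separated molecules. On the direction of the effect: the blind forecast that the hydrogen member would have the lower barrier does not hold: the barrier in electronic energy above the separated molecules at ωB97M-V/def2-TZVP//B3LYP-D3(BJ)/def2-SVP in the gas phase for the hydrogen member, 14.8 kcal/mol, is higher than that for the 4-chlorophenyl member, 12.7 kcal/mol. The blind forecast of 2.5 kcal/mol for the gap by which the hydrogen member would lie below the other, both barriers taken in electronic energy above the separated molecules at ωB97M-V/def2-TZVP//B3LYP-D3(BJ)/def2-SVP in the gas phase, came out 4.6 kcal/mol too large.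

So what does the calculation give, going from one member to the other? The barrier in electronic energy above the separated molecules at ωB97M-V/def2-TZVP//B3LYP-D3(BJ)/def2-SVP in the gas phase of the 4-chlorophenyl member lies 2.1 kcal/mol below that of the hydrogen member.

Now open up the two transition states. By bond order is meant the Wiberg bond order in the IAO basis, by charge the IAO charge, at B3LYP-D3(BJ)/def2-SVP. Where do you look? At C4, the carbon that carries the new group. In the calculation, the charge on C4 at the transition state of the 4-chlorophenyl member, -0.13 e, is more positive than that at the transition state of the hydrogen member, -0.30 e.

What about the two forming bonds, C4-C8 and N1-C6, and the other reacting atoms? The two members are about the same in the mean share of their change in bond order that the two forming bonds have made, the charge on N1, the charge on C8 and the charge on C6, all at the transition state.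

How evenly do those two bonds change? The synchronicity at the transition state of the 4-chlorophenyl member, 0.94, is larger than that at the transition state of the hydrogen member, 0.86.

Where on the path do these saddle points stand? The transition state is early in both members.

And where does the step end? Computed from the relaxed products, the reaction energy in electronic energy between the separate, relaxed molecules of the two sides at ωB97M-V/def2-TZVP//B3LYP-D3(BJ)/def2-SVP in the gas phase for the 4-chlorophenyl member, -55.3 kcal/mol, is higher than that for the hydrogen member, -57.9 kcal/mol.

One last question: how far does the effect hang on the level of theory? The barrier in electronic energy above the separated molecules at B3LYP-D3(BJ)/def2-SVP in the gas phase for the 4-chlorophenyl member, 9.1 kcal/mol, is lower than that for the hydrogen member, 11.5 kcal/mol.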